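Question: for the step `O=[C:1]1[CH2:7][C@@:3](c2cccc(Cl)c2)(C(F)(F)F)[O:2]1>>O=[C:1]=[O:2].FC(F)(F)[C:3](c1cccc(Cl)c1)=[CH2:7]`, how high is the barrier, how long are the two breaking bonds at the transition state, and what kind of transition state is it?

The forecaster could see the structures, the bonds that change, the level and the medium, but it could see no number of the calculation. As drawn, from left to right, this step is a loss of carbon dioxide from a beta-lactone ([2+2] cycloreversion to an alkene). The reactant has a four-membered ring with one oxygen in it. C1 carries the carbonyl oxygen and is joined to O2 and to the methylene carbon C7. C3 carries the trifluoromethyl group and a phenyl ring with a chlorine in the meta position, and it is joined to C7 and O2. C7-C1 and C3-O2 break. C7-C3 rises to a double bond in the alkene, and O2-C1 rises to a double bond in carbon dioxide.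

The forecaster reasoned that the polar carbon-oxygen bond would stretch further than the carbon-carbon bond because C3 could stabilise positive charge. The forecaster thought that the aryl group on C3 would favour a long stretch of C3-O2. It reasoned that the trifluoromethyl group would work against the aryl group, and that the meta chlorine would push the same way. The forecaster argued that these groups would raise the barrier somewhat. The forecaster expected the conjugated alkene to lower the barrier relative to a simple alkyl case. The forecaster guessed one value for the barrier and one length for each breaking bond, with C7-C1 expected to trail C3-O2. The forecaster concluded that a strongly exothermic fragmentation with partly formed products should have an early transition state.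

Energies open the answer: what follows is electronic energy at ωB97M-V/def2-TZVP on geometries from B3LYP-D3(BJ)/def2-SVP in the gas phase wherever nothing else is named, with each barrier counted from the minimum at the reactant end of the path. The calculation gives a barrier of 46.5 kcal/mol in electronic energy above the minimum at the reactant end of the path at ωB97M-V/def2-TZVP//B3LYP-D3(BJ)/def2-SVP in the gas phase. The blind forecast of 40.0 kcal/mol for the barrier in electronic energy above the minimum at the reactant end of the path at ωB97M-V/def2-TZVP//B3LYP-D3(BJ)/def2-SVP in the gas phase lies 6.5 kcal/mol under the calculated value. For the step as a whole, the same treatment arrives at a reaction energy of -11.7 kcal/mol in electronic energy between the minima at the two ends of the path at ωB97M-V/def2-TZVP//B3LYP-D3(BJ)/def2-SVP in the gas phase.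

Turning to the geometry, the saddle point has a single imaginary frequency of 791i cm-1. C7-C1 makes up 75% of the stretching of the two breaking bonds in the imaginary mode, and C3-O2 makes up 25% of the stretching of the two breaking bonds in the imaginary mode. The ring begins with C7-C1 measuring 1.53 Å at the reactant end of the path, and the optimised saddle point has C7-C1 measuring 1.73 Å at the transition state. The forecast of 1.90 Å for C7-C1 is 0.17 Å longer than the calculated value. The carbon-oxygen ring bond starts out as C3-O2 measuring 1.46 Å at the reactant end of the path, and the optimised structure then has C3-O2 measuring 2.22 Å at the transition state. The forecast of 2.10 Å for C3-O2 is 0.12 Å shorter than the calculated value and counts as a hit.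

The remaining question is how far each bond has come, and here bond orders are Wiberg bond orders in the IAO basis and charges are IAO charges, at B3LYP-D3(BJ)/def2-SVP. The breaking bonds appear as C7-C1 with a bond order of 0.62 at the transition state and C3-O2 with a bond order of 0.16. Beside them stand C7-C3 with a bond order of 1.21 and O2-C1 with a bond order of 1.48. C7-C1 has made 35% of its change in bond order, and C3-O2 has made 82% of its change in bond order. On average the two breaking bonds stand at 59% of their change in bond order, with a synchronicity of 0.60 at the transition state. The path runs in one stage, and along the path C3-O2 changes before C7-C1. On the character of the saddle point, the blind forecast that the transition state would be early does not hold: this is a central transition state.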